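`CC(=O)OC[N+:2]([BH-:1](C)C)=[CH2:6]>>CC(=O)OC[N:2]([B:1](C)C)[CH3:6]`

`C[BH-:1](C)[N+:2](c1cccc(Cl)c1)=[CH2:6]>>C[B:1](C)[N:2](c1cccc(Cl)c1)[CH3:6]`

The two reactions shown share their class: either one, taken from left to right as drawn, is a hydride shift from boron to carbon in the Lewis adduct of a borane and an imine.

The single change between the two structures sits on N2: an acetoxymethyl group in the acetoxymethyl member, a 3-chlorophenyl group in the 3-chlorophenyl member. Left-hand side, both members: N2 carries a formal plus charge and a double bond to the methylene carbon C6, and B1 carries a formal minus charge, two methyl groups and the hydrogen H1. Right-hand side, both members: B1 and N2 carry no formal charge, and C6 is the carbon of a new methyl group on N2, with H1 as one of its three hydrogens. The right-hand side has one new bond, H1-C6, which forms. B1-H1 breaks, and C6-N2 drops to a single bond. The varied group stands on N2 on both sides: directly on an atom whose bonds change, and next to B1 and C6. In the acetoxymethyl member, N2 holds the group's methylene carbon, and the ester oxygen stands on that carbon, one atom further off. In the 3-chlorophenyl member, N2 holds a ring carbon, and the chlorine stands meta to it, further off on the ring.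

The four reaction energies are electronic energies, computed for the gas phase; the four numbers rest on the structures optimised at B3LYP-D3(BJ)/def2-SVP; one definition serves both members: right-hand side less left-hand side, taken between the reactant and the product, each at its lowest located minimum; a difference of 1.0 kcal/mol or less is too close to call; above that, the lower reaction energy is the more negative or less positive one.

The reaction energies at B3LYP/def2-SVP are -40.2 kcal/mol (the acetoxymethyl member) and -38.7 kcal/mol (the 3-chlorophenyl member); the two differ by 1.5 kcal/mol, with the acetoxymethyl member the lower.

At B3LYP-D3(BJ)/def2-SVP the reaction energy of the acetoxymethyl member is -39.8 kcal/mol and that of the 3-chlorophenyl member -37.9 kcal/mol; the difference comes to 1.9 kcal/mol, and the lower value belongs to the acetoxymethyl member.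

On paper, the 3-chlorophenyl member's reaction forwards and the acetoxymethyl member's backwards add up to an exchange, whose energy is the 3-chlorophenyl member's reaction energy less the acetoxymethyl member's.

The acetoxymethyl member's reaction energy shifts by +0.4 kcal/mol between B3LYP/def2-SVP and B3LYP-D3(BJ)/def2-SVP; the 3-chlorophenyl member's shifts by +0.8 kcal/mol; that takes the difference from +1.5 kcal/mol to +1.9 kcal/mol: a change of 0.4 kcal/mol.

For 115 pairs from 80 reactions of the class, by size, reaction energies shift by 0.4 kcal/mol in the median and differences change by 0.3 kcal/mol; eight in ten differences change by no more than 0.6 kcal/mol; a lower member can be named at B3LYP/def2-SVP in 78 pairs: at B3LYP-D3(BJ)/def2-SVP the same member is lower in 73, the other in none, and the call is too close in 5; this pair was itself counted.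

Looking ahead to the next pair of this class, no correction is applied: the difference at B3LYP/def2-SVP is taken over at B3LYP-D3(BJ)/def2-SVP, and eight times out of ten that misses by 0.6 kcal/mol or less; the lower member stays the lower in 73 of 78 pairs that can be ranked; for a single reaction energy the median shift is 0.4 kcal/mol, above the difference's 0.3 kcal/mol yet under two times that; what is measured is the change of level, not the error of either level.

The rule, applied to this pair, misses by 0.4 kcal/mol, within the 0.6 kcal/mol allowed; at B3LYP/def2-SVP as at B3LYP-D3(BJ)/def2-SVP, the lower reaction energy belongs to the acetoxymethyl member.

How often such an estimate holds was counted on some computed cases of the class; for further cases it may hold less often.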